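How high is the barrier of this step, when I keep seeing several different numbers for the same saddle point?

Let us read the drawing before we touch any number: `FC(F)(F)[C:2]#[N+:5][O-:3].COC(=O)[CH:9]=[C:7](C)C>>COC(=O)[C@H:9]1[O:3][N:5]=[C:2](C(F)(F)F)[C:7]1(C)C`. On the left, C2 carries the trifluoromethyl group and is triply bonded to N5, and N5 carries O3. In the partner, C9 carries the ester group, C7 carries two methyl groups, and C7-C9 is the double bond. C2-C7 and O3-C9 form, C7-C9 drops to a single bond, C2-N5 drops to a double bond, and the product has a ring of five atoms: O3, N5, C2, C7 and C9.

The step drawn here, read from left to right, is a 1,3-dipolar cycloaddition of a nitrile oxide to an alkene.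

What would one expect from these structures alone? The forecaster reasoned that the ester group on C9 would give the trifluoromethyl compound a mediocre electronic match. The forecaster reasoned that making a carbon-carbon bond at C7 would cost more than at a terminal alkene. The forecaster expected a strongly exothermic step, since two pi bonds would become two sigma bonds. It reasoned that the quaternary centre and the two methyl groups in the ring would reduce the exothermicity somewhat.

Now for the numbers: unless the sentence names something else, read every energy as electronic energy at ωB97M-V/def2-TZVP on geometries from B3LYP-D3(BJ)/def2-SVP in the gas phase and every barrier as measured from the separated molecules. The calculation finds a 14.4 kcal/mol barrier above the separated molecules, in electronic energy at ωB97M-V/def2-TZVP//B3LYP-D3(BJ)/def2-SVP in the gas phase. The blind forecast of 14.0 kcal/mol for the barrier in electronic energy above the separated molecules at ωB97M-V/def2-TZVP//B3LYP-D3(BJ)/def2-SVP in the gas phase was 0.4 kcal/mol too low, which counts as a hit.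

That is one correct answer to your question, and the same saddle point has others. Next in line comes a 15.4 kcal/mol barrier above the separated molecules, in electronic energy with zero-point energy at ωB97M-V/def2-TZVP//B3LYP-D3(BJ)/def2-SVP in the gas phase. The enthalpy of activation is the heat content of the saddle point minus that of the separated molecules, with vibrational, rotational and translational energy and the pressure-volume term included. For this quantity, the step has a 14.8 kcal/mol barrier above the separated molecules, in enthalpy at ωB97M-V/def2-TZVP//B3LYP-D3(BJ)/def2-SVP in the gas phase. Turning to free energy, the step carries a 30.1 kcal/mol barrier above the separated molecules, in free energy (harmonic, 1 atm) at ωB97M-V/def2-TZVP//B3LYP-D3(BJ)/def2-SVP in the gas phase. The treatment of the low modes gives a 30.1 kcal/mol barrier above the separated molecules, in free energy (low modes after Grimme, 1 atm) at ωB97M-V/def2-TZVP//B3LYP-D3(BJ)/def2-SVP in the gas phase. A change of standard state gives a 28.2 kcal/mol barrier above the separated molecules, in free energy (harmonic, 1 M) at ωB97M-V/def2-TZVP//B3LYP-D3(BJ)/def2-SVP in the gas phase. With both changes in place, the step has a 28.2 kcal/mol barrier above the separated molecules, in free energy (low modes after Grimme, 1 M) at ωB97M-V/def2-TZVP//B3LYP-D3(BJ)/def2-SVP in the gas phase.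

Now keep the geometries and change the method. With the saddle point and the minima on both sides kept as optimised at B3LYP-D3(BJ)/def2-SVP, the barrier in electronic energy above the separated molecules in the gas phase comes to 8.9 kcal/mol at B3LYP-D3(BJ)/def2-SVP, 17.4 kcal/mol at M06-2X/def2-TZVP, 9.8 kcal/mol at PBE0-D3(BJ)/def2-SVP, 13.3 kcal/mol at PBE0-D3(BJ)/def2-TZVP and 14.4 kcal/mol at ωB97M-V/def2-TZVP. Each entry can be set against the method that made the geometries. Set against B3LYP-D3(BJ)/def2-SVP, M06-2X/def2-TZVP//B3LYP-D3(BJ)/def2-SVP raises the barrier, counted from the separated molecules, by 8.5 kcal/mol; both barriers are in electronic energy in the gas phase. In the same way, set against B3LYP-D3(BJ)/def2-SVP, PBE0-D3(BJ)/def2-TZVP//B3LYP-D3(BJ)/def2-SVP raises the barrier, counted from the separated molecules, by 4.4 kcal/mol; both barriers are in electronic energy in the gas phase. Then, set against B3LYP-D3(BJ)/def2-SVP, PBE0-D3(BJ)/def2-SVP//B3LYP-D3(BJ)/def2-SVP moves the barrier, counted from the separated molecules, by 0.9 kcal/mol: the two values count as about the same; both barriers are in electronic energy in the gas phase.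

Where does the step lead? The path has a -34.1 kcal/mol reaction energy between the minima at the two ends of the path, in electronic energy at B3LYP-D3(BJ)/def2-SVP in the gas phase. It also has a -44.8 kcal/mol reaction energy between the minima at the two ends of the path, in electronic energy at ωB97M-V/def2-TZVP//B3LYP-D3(BJ)/def2-SVP in the gas phase. The molecules show a -50.6 kcal/mol reaction energy between the separate, relaxed molecules of the two sides, in electronic energy at ωB97M-V/def2-TZVP//B3LYP-D3(BJ)/def2-SVP in the gas phase. The blind forecast of -40.0 kcal/mol for the reaction energy in electronic energy between the separate, relaxed molecules of the two sides at ωB97M-V/def2-TZVP//B3LYP-D3(BJ)/def2-SVP in the gas phase was 10.6 kcal/mol too high.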